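`CC(=O)[CH:5]=[N+:2]=[N-:1].C[Si](C)(C)OC[C:7]#[CH:9]`

What happens at the transition state when the acetyl group on C5 is swapped for a methyl group?

Begin with the bonds that have to be made. In `CC(=O)[CH:5]=[N+:2]=[N-:1].C[Si](C)(C)OC[C:7]#[CH:9]>>CC(=O)[C@@H:5]1[N:2]=[N:1][CH:9]=[C:7]1CO[Si](C)(C)C`, C5-C7 forms and N1-C9 forms, and these two new bonds close a ring of five atoms: C5, C7, C9, N1 and N2. No bond has to be broken outright, but C5-N2 drops to a single bond, and C7-C9, the triple bond of `C#CCO[Si](C)(C)C`, ends as the double bond of the ring.

That is the acetyl member. The methyl member starts from `C[CH:5]=[N+:2]=[N-:1]` and meets the same alkyne. The two starting molecules `CC(=O)[CH:5]=[N+:2]=[N-:1]` and `C[CH:5]=[N+:2]=[N-:1]` differ in one group, and it stands on C5, an atom that gains a bond. The change sits directly on a reacting atom.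

Two things are open. How high is the barrier in each member? And with the two transition states side by side, how do their new bonds and their charges compare?

The level is ωB97M-V/def2-TZVP//B3LYP-D3(BJ)/def2-SVP in the gas phase, the energies are given in electronic energy and a barrier is counted from the separated molecules, unless something else is named. For the barrier, going from the acetyl member to the methyl member lowers the barrier in electronic energy above the separated molecules at ωB97M-V/def2-TZVP//B3LYP-D3(BJ)/def2-SVP in the gas phase by 3.4 kcal/mol, from 16.7 kcal/mol to 13.3 kcal/mol.

Now the transition states, one member beside the other. The charges are IAO charges and the bond orders are of Wiberg's kind, in the IAO basis, at B3LYP-D3(BJ)/def2-SVP. The transition state is early in both members.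

The group stands on C5. The bond to take up next is C5-C7, the new bond at that very atom. How far has it come in each member? In the calculation, the share of its change in bond order that C5-C7 has made at the transition state of the acetyl member, 28%, and that at the transition state of the methyl member, 29%, are about the same.

Now the other new bond, N1-C9, which stands across the ring from C5. How far has that one come? Here the share of its change in bond order that N1-C9 has made at the transition state of the methyl member, 22%, is smaller than that at the transition state of the acetyl member, 28%. Within the acetyl member, how do the two bonds stand against each other? C5-C7 and N1-C9 are about equally far along at the transition state of the acetyl member.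

Where does the step end? The products are `CC(=O)[C@@H]1N=NC=C1CO[Si](C)(C)C` and `C[C@H]1N=NC=C1CO[Si](C)(C)C`. For these two, the reaction energy in electronic energy between the separate, relaxed molecules of the two sides at ωB97M-V/def2-TZVP//B3LYP-D3(BJ)/def2-SVP in the gas phase for the acetyl member, -52.1 kcal/mol, is higher than that for the methyl member, -60.0 kcal/mol.

Back to the transition states, and to the atoms themselves. What charge sits on each reacting atom? At C5, the atom that carries the group, the charge on C5 at the transition state of the acetyl member, -0.18 e, is more negative than that at the transition state of the methyl member, -0.12 e. At C7, the atom that C5 is bonding to, the charge on C7 at the transition state of the methyl member, -0.09 e, is more negative than that at the transition state of the acetyl member, -0.06 e. C9 carries a charge of -0.24 e on C9 at the transition state of the acetyl member, beside a charge of -0.26 e on C9 at the transition state of the methyl member. That leaves N1, the end nitrogen of the chain C5, N2, N1, where the charge on N1 at the transition state of the methyl member, -0.10 e, is more negative than that at the transition state of the acetyl member, -0.06 e.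

Does the charge on N1 go along with the barrier here?

In this pair the lower barrier in electronic energy above the separated molecules at ωB97M-V/def2-TZVP//B3LYP-D3(BJ)/def2-SVP in the gas phase goes with the more negative charge on N1 at the transition state.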